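`CC(=O)[N-:7]/[N+:8](C)=[N:6]/C.Br[C:9]#[CH:4]>>CC(=O)[N:7]1[N:8](C)[N:6](C)[C:9](Br)=[CH:4]1`

`CC(=O)[N-:7]/[N+:8](C)=[N:6]/C.C[C:9]#[CH:4]>>CC(=O)[N:7]1[N:8](C)[N:6](C)[C:9](C)=[CH:4]1`

Each of the two reactions drawn here, read from left to right, is a 1,3-dipolar cycloaddition of an azimine to an alkyne.

Same in the bromo member and the methyl member: the azimine, a chain of three nitrogens. N7 carries the formal negative charge and an acetyl group, N8 carries the formal positive charge and a methyl group, and N6 carries a second methyl group and is drawn double-bonded to N8. The alkyne partners share their core too: C9 and C4 are joined by a triple bond, and C4 carries a hydrogen. Two bonds form in each reaction: N6-C9 forms at one end of the nitrogen chain, and N7-C4 forms at the other. Nothing breaks as drawn. N6-N8 drops to a single bond and C9-C4 drops to a double bond. The one change: the bromo member has a bromine atom on C9, and the methyl member has a methyl group on C9. The varied group therefore sits directly on a reacting atom, one that gains a bond. The products are neutral five-membered rings with the ring atoms N7, N8, N6, C9 and C4, keeping the acetyl group on N7 and the methyl groups on N8 and N6.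

The kind of energy and the medium stay the same throughout: electronic energy, in the gas phase; the two barriers have one kind of zero: the separated molecules; no structure is optimised anew for either level: the geometries are those of B3LYP-D3(BJ)/def2-SVP; at 1.0 kcal/mol or less a gap counts as too close to call.

At B3LYP-D3(BJ)/def2-SVP, the bromo member has a barrier of 6.9 kcal/mol and the methyl member one of 8.2 kcal/mol; the bromo member's is the lower by 1.3 kcal/mol.

At B3LYP-D3(BJ)/def2-TZVP the barrier is 11.4 kcal/mol for the bromo member and 13.2 kcal/mol for the methyl member; between the two lies a gap of 1.8 kcal/mol, the bromo member being the lower.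

The barriers move by +4.5 kcal/mol for the bromo member and by +5.0 kcal/mol for the methyl member between B3LYP-D3(BJ)/def2-SVP and B3LYP-D3(BJ)/def2-TZVP; the gap, the methyl member's barrier less the bromo member's, goes from +1.3 kcal/mol to +1.8 kcal/mol: a move of 0.5 kcal/mol.

With 532 pairs of 359 reactions of this class counted, the same change of level moves a barrier by 5.1 kcal/mol in the median and a pair's gap by 0.6 kcal/mol, sizes without sign; eight of ten gaps move by 1.4 kcal/mol or less; among the 355 pairs with a called gap at B3LYP-D3(BJ)/def2-SVP the order is the same at B3LYP-D3(BJ)/def2-TZVP for 311, the other way round for none and too close to call for 44; this pair is one of those counted.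

Should a further pair of this class come up, the gap at B3LYP-D3(BJ)/def2-TZVP is estimated as the gap at B3LYP-D3(BJ)/def2-SVP, plus or minus 1.4 kcal/mol in eight cases of ten; against a gap's 0.6 kcal/mol, a barrier's own median move is 5.1 kcal/mol: twice as much or more; these numbers are on the change of level alone, not on how true either level is.

For this pair the gap's move is 0.5 kcal/mol: within the 1.4 kcal/mol of eight in ten; and the order stands: the lower barrier is the bromo member's at B3LYP-D3(BJ)/def2-SVP and at B3LYP-D3(BJ)/def2-TZVP.

How often such an estimate holds was counted on some computed cases of the class; for further cases it may hold less often.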